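In `C[N+:7](C)([O-:1])[CH2:2]/[CH:8]=[CH:5]/c1cccnc1>>C[N:7](C)[O:1][C@H:5](c1cccnc1)[CH:8]=[CH2:2]` the bond to be made is C5-O1 and the bond to be broken is C2-N7. The step drawn here, read from left to right, is a [2,3]-Meisenheimer rearrangement of an allylic amine oxide.

What is the reactant? N7 carries a formal positive charge and four substituents: two methyl groups, O1 with a formal negative charge, and the methylene carbon C2. From C2 the chain runs to C8, which is double-bonded to C5, and the double bond is drawn trans. C5 carries one hydrogen and a pyridine ring, joined through a ring carbon two bonds from the ring nitrogen.

What is the product? The formal charges are gone: N7 is neutral, with three substituents, and O1 links N7 to C5 in a hydroxylamine derivative. C5 is a stereocentre, bearing hydrogen, the pyridine ring, O1 and C8.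

What becomes of the carbon chain between the reacting ends? C5-C8 drops to a single bond, and C8-C2 rises to a double bond. C2 ends the chain as a terminal methylene.

Barriers are heights above the reactant at its lowest located minimum; the geometries are those optimised in the gas phase, and a solvent model enters by single-point energies on them; one level serves throughout, B3LYP-D3(BJ)/def2-SVP, and the energies are electronic. For this step a barrier of 9.3 kcal/mol in the gas phase stands beside one of 11.7 kcal/mol in a conductor-like polarizable continuum model of toluene: the change of medium shifts the barrier by +2.4 kcal/mol. With 91 steps of this class counted, the barrier shifts by a median of +2.4 kcal/mol, in eight of ten steps by +1.1 kcal/mol to +3.1 kcal/mol; this step, itself counted, lies within that span. When a further step of the class is taken up, to get the barrier in the conductor-like model of toluene, add 2.4 kcal/mol to the one in the gas phase; the margin that goes with the estimate is 1.3 kcal/mol, the farthest that the span runs from its median; what the margin covers is the shift's spread among the counted steps, not a model's error; the margin of this class is larger than half of its median shift (1.3 kcal/mol against 2.4 kcal/mol): in eight of ten counted steps the barrier shifts the same way, by +1.1 kcal/mol at one end and +3.1 kcal/mol at the other, so the class gives the direction and not the size. For the step at hand, 9.3 kcal/mol plus 2.4 kcal/mol gives 11.7 kcal/mol, the very value computed in the conductor-like model of toluene, to the tenth; with nothing added the gap would be 2.4 kcal/mol. B3LYP-D3(BJ)/def2-SVP puts this step's gas-phase barrier too low: on the same geometries ωB97M-V/def2-TZVP gives 20.3 kcal/mol.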